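`c1(ccc([cH:1][c:4]1[NH:7][C:2]([c:8]1nc(C)c(C)n[c:3]1C(N[C@@H](C)CC)=O)=[O:5])Cl)C`

I start at the branched alkyl tail. Its nitrogen carries a carbonyl, and that carbonyl sits on C3 of a pyrazine ring. Methyl groups occupy the far edge of the ring. I step from C3 to its neighbour C8. C8 carries C2, and C2 holds O5 by a double bond. C2 is also bonded to N7. N7 holds H7 and C4, and C4 belongs to a benzene ring with a methyl group and a chlorine atom. C2-N7 is my moving part. The step is a turn about the bond from carbon to nitrogen in an N-aryl amide. I want firm figures for this motion. The energies and structures come from a neural network potential, OrbMol v2.

The forecaster saw the drawing, the type of step and a note on the start, and no number. It reasoned that H7 beside O5 put the aryl ring on the pyrazine side, giving a crowded cis-type amide whose ortho-methyl ring had to twist away. It took the final form for the normal arrangement, with the aryl ring beside O5 and H7 pointing at the ring nitrogen next to C8, where an internal hydrogen contact could form. It judged the step clearly downhill, adding the usual preference for that geometry to the contact and the relief of crowding, with the carbonyl free to lie in the plane of the pyrazine. For the barrier it weighed the loss of the nitrogen lone pair's donation into the carbonyl, a donation already weakened by leakage into the aryl ring, against the demands of the electron-poor pyrazine. It counted up from the stable form, then took off the strain that the start already carried and that rotation releases. At the saddle it placed the lone pair perpendicular to the carbonyl system, leaving C2-N7 an ordinary single bond between acyl carbon and nitrogen.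

Now I look at what came out. Who sits beside O5? H7 and C4 trade places: H7 is on the side of O5 in the starting form, C4 in the final form. I read the numbers in turn. The torsion O5-C2-N7-H7 passes from about 15° through 71° at the top of the barrier to about 165°. The dihedral angle O5-C2-N7-C4 reads -68° at the top of the barrier, against about 170° in the starting form and about 15° in the final form. At the top of the barrier both groups on N7 lean toward O5, one on each face of the carbonyl plane. I move on. At the top of the barrier C2-N7 stands at 1.44 Å; it is 1.37 Å in the starting form and 1.37 Å in the final form. For the axis at the saddle point the guess, 1.44 Å, equals what was computed. The total of the bond angles around N7 goes from 355° in the starting form to about 345° at the top of the barrier and to 354° in the final form. Just one of the two ways over the top was followed. The twist about C8-C2 (zero when flat) is about 80° in the starting form, about 65° at the top of the barrier and about 80° in the final form. The guess that the carbonyl would lie in the plane of the pyrazine in the final form did not hold on this path. N7-C4 turns as well on the way. The twist about N7-C4 (zero when flat) moves from about 60° through about 25° at the top of the barrier to about 40°. OrbMol v2 was built to copy ωB97M-V/def2-TZVPD. Last, I come to the energies. Values are gas-phase electronic energy, counted from the starting form. The climb costs a barrier of 15.4 kcal/mol. The path started from a single initial conformer. The guess for the barrier, 12.5 kcal/mol, proved 2.9 kcal/mol too low. The end lies 3.1 kcal/mol above the start. The same saddle gives a barrier of 12.3 kcal/mol for the way back. The guess for end minus start, -7.0 kcal/mol, proved 10.1 kcal/mol too low.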